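In `FC(F)(F)[C:2]1=[C:9](c2ccccn2)[CH2:7][N:6]=[N:4][CH2:3]1>>FC(F)(F)[C:2]([C:9](c1ccccn1)=[CH2:7])=[CH2:3].[N:6]#[N:4]`, the trifluoromethyl group sits on C2 and the pyridyl ring on C9, and these two carbons share the ring double bond. C3 is a methylene carbon bonded to C2 and N4, and C7 is a methylene carbon bonded to C9 and N6. C3-N4 and C7-N6 are the bonds that break. C2-C3 and C7-C9 rise to double bonds, and C9-C2 drops to a single bond. N4 and N6 leave as dinitrogen.

As drawn, from left to right, this step is a retro-Diels-Alder loss of dinitrogen from a 3,6-dihydropyridazine to a diene.

How high should the climb be? The forecaster reasoned that the two carbon-nitrogen bonds would break at the same time, with six electrons moving in a cycle and no charge separation or radical centre forming. It reasoned that this cyclic flow would keep the barrier in check. The forecaster reasoned that neither group was attached to a breaking bond, so the barrier of the unsubstituted ring should set the value. It expected conjugation with the pyridyl ring to lower that value.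

And how far down should the products lie? The forecaster argued that dinitrogen would be an extraordinarily stable product. It expected two weak carbon-nitrogen single bonds to be traded for a nitrogen triple bond and new carbon-carbon pi bonds, which should place the products beneath the reactant.

What, then, does the barrier come to? What follows is electronic energy at ωB97M-V/def2-TZVP on geometries from B3LYP-D3(BJ)/def2-SVP in the gas phase wherever nothing else is named, with each barrier counted from the reactant at its lowest located minimum. The calculation finds a 14.8 kcal/mol barrier in electronic energy above the reactant at its lowest located minimum at ωB97M-V/def2-TZVP//B3LYP-D3(BJ)/def2-SVP in the gas phase. The blind forecast of 33.0 kcal/mol for the barrier in electronic energy above the reactant at its lowest located minimum at ωB97M-V/def2-TZVP//B3LYP-D3(BJ)/def2-SVP in the gas phase lies 18.2 kcal/mol over the calculated value.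

Does that number stay put from one level to another? On the geometries optimised at B3LYP-D3(BJ)/def2-SVP, the saddle point's and those of the minima on both sides, the barrier in electronic energy above the reactant at its lowest located minimum in the gas phase comes to 13.0 kcal/mol at B3LYP-D3(BJ)/def2-SVP, 12.3 kcal/mol at B3LYP-D3(BJ)/6-31G(d), 10.6 kcal/mol at B3LYP-D3(BJ)/def2-TZVP, 16.2 kcal/mol at ωB97X-D/6-311+G(d,p) and 14.8 kcal/mol at ωB97M-V/def2-TZVP. Taking the comparisons one at a time, set against B3LYP-D3(BJ)/def2-SVP, B3LYP-D3(BJ)/6-31G(d)//B3LYP-D3(BJ)/def2-SVP moves the barrier, counted from the reactant at its lowest located minimum, by 0.7 kcal/mol, which counts as about the same, both in electronic energy in the gas phase. Next, set against B3LYP-D3(BJ)/def2-SVP, B3LYP-D3(BJ)/def2-TZVP//B3LYP-D3(BJ)/def2-SVP lowers the barrier, counted from the reactant at its lowest located minimum, by 2.4 kcal/mol, both in electronic energy in the gas phase. The remaining comparison reads across to another functional: set against B3LYP-D3(BJ)/def2-SVP, ωB97X-D/6-311+G(d,p)//B3LYP-D3(BJ)/def2-SVP raises the barrier, counted from the reactant at its lowest located minimum, by 3.2 kcal/mol, both in electronic energy in the gas phase.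

What happens to the barrier once a surrounding medium enters? Going from the gas phase to a conductor-like polarizable continuum model of acetonitrile at B3LYP-D3(BJ)/def2-SVP, in electronic energy, moves the barrier, counted from the reactant at its lowest located minimum, by 0.1 kcal/mol, which counts as about the same. Then, going from the gas phase to the SMD (solvation model based on density) continuum model of acetonitrile at B3LYP-D3(BJ)/def2-SVP, in electronic energy, moves the barrier, counted from the reactant at its lowest located minimum, by 0.9 kcal/mol, which counts as about the same. Turning to the second solvent, going from the gas phase to a conductor-like polarizable continuum model of toluene at B3LYP-D3(BJ)/def2-SVP, in electronic energy, moves the barrier, counted from the reactant at its lowest located minimum, by 0.2 kcal/mol, which counts as about the same. Finally, going from the gas phase to the SMD (solvation model based on density) continuum model of toluene at B3LYP-D3(BJ)/def2-SVP, in electronic energy, moves the barrier, counted from the reactant at its lowest located minimum, by 0.8 kcal/mol, which counts as about the same.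

Where does the step lead? The path reaches a -37.1 kcal/mol reaction energy in electronic energy between the minima at the two ends of the path at ωB97M-V/def2-TZVP//B3LYP-D3(BJ)/def2-SVP in the gas phase. The same path shows a -31.8 kcal/mol reaction energy in electronic energy between the minima at the two ends of the path at B3LYP-D3(BJ)/def2-SVP in the gas phase. The separated products give a -35.0 kcal/mol reaction energy in electronic energy between the separate, relaxed molecules of the two sides at ωB97M-V/def2-TZVP//B3LYP-D3(BJ)/def2-SVP in the gas phase. The blind forecast of -46.0 kcal/mol for the reaction energy in electronic energy between the separate, relaxed molecules of the two sides at ωB97M-V/def2-TZVP//B3LYP-D3(BJ)/def2-SVP in the gas phase lies 11.0 kcal/mol under the calculated value.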